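How close can a reading of the structures alone come to what the calculation finds for this step?

Let us take it slowly, beginning with what the forecaster could see and what it could not. It saw the structures, the bonds that change, the level of theory, the medium and the question asked, and it saw no number of the calculation. The reaction stood before it as drawn: `CC[C:8]#[N+:1][CH2-:7].CS[C:4]#[C:3]C>>CC[C:8]1=[N:1][CH2:7][C:3](C)=[C:4]1SC`. As drawn, from left to right, this step is a 1,3-dipolar cycloaddition of a nitrile ylide to an alkyne. Partner A is `[CH2-:7][N+:1]#[C:8]CC`, which bears N1, C7 and C8, and partner B is `C[C:3]#[C:4]SC`, which bears C3 and C4.

Now read the drawing atom by atom. In partner A, C7 is a methylene carbon with a formal negative charge, N1 has a formal positive charge, and C8 bears an ethyl group. In partner B, C3 bears a methyl group and C4 bears a methylthio group. C4-C3 is drawn triple in partner B and double in the product, and C8-N1 is drawn triple in partner A and double in the product. Two bonds form, C8-C4 and C7-C3. The product holds a five-membered ring with one nitrogen in it.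

From here on, we follow the forecaster. It judged this dipole to be very reactive. The forecaster reasoned that the methylthio and methyl groups gave the alkyne only mild activation. It thought that the filled orbital of the dipole would attack the empty orbital of the alkyne. The barrier was expected to be low. The forecaster reasoned, probably mistakenly, that the largest coefficient of that filled orbital would sit on C7 (in a simple nitrile ylide it is usually placed on the nitrile carbon, here C8). It concluded that C7-C3 should run ahead of C8-C4, and it expected C8-C4 to be still long at the transition state. The forecaster judged that a low barrier and a strongly exothermic ring closure would put the transition state early, with both forming bonds long.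

Now we can put the structures aside and open the calculation, taking three questions in turn: how high, how long and how far. For the energies, what follows is electronic energy at M06-2X/def2-TZVP on geometries from B3LYP-D3(BJ)/def2-SVP in the gas phase, with each barrier counted from the separated molecules, wherever nothing else is named. Across the whole step there is a reaction energy of -90.8 kcal/mol in electronic energy between the separate, relaxed molecules of the two sides at M06-2X/def2-TZVP//B3LYP-D3(BJ)/def2-SVP in the gas phase.

The climb to the saddle point can be split into what each partner pays and what the pair gets back. The 9.8 kcal/mol of electronic energy to distort partner A, the 7.1 kcal/mol of electronic energy to distort partner B and the electronic interaction energy of -12.8 kcal/mol between them add up to the barrier of 4.1 kcal/mol in electronic energy above the separated molecules at B3LYP-D3(BJ)/def2-SVP in the gas phase. Between the two partners, the electronic distortion energy of partner A at B3LYP-D3(BJ)/def2-SVP in the gas phase, 9.8 kcal/mol, is larger than that of partner B, 7.1 kcal/mol. For the height of the step itself, the calculation arrives at a 7.4 kcal/mol barrier in electronic energy above the separated molecules at M06-2X/def2-TZVP//B3LYP-D3(BJ)/def2-SVP in the gas phase. The blind forecast of 8.0 kcal/mol for the barrier in electronic energy above the separated molecules at M06-2X/def2-TZVP//B3LYP-D3(BJ)/def2-SVP in the gas phase was 0.6 kcal/mol too high, which counts as a hit.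

Next come the two new bonds, and a yardstick helps here. The ring in its finished form has C8-C4 at 1.49 Å at the product end of the path and C7-C3 at 1.51 Å. Now go back to the saddle point, where the optimised structure has C8-C4 at 2.47 Å at the transition state. The forecast of 2.55 Å for C8-C4 was 0.08 Å too long, which counts as a hit. The other new bond is C7-C3 at 2.48 Å. The forecast of 2.25 Å for C7-C3 was 0.23 Å too short.

That leaves the look of the transition state, and for this we need bond orders as well as lengths. Here, the bond orders are of Wiberg's kind, in the IAO basis and the charges are IAO charges, at B3LYP-D3(BJ)/def2-SVP. The path as a whole is simple to describe: the path runs in one stage. At the saddle point the new bonds appear as C8-C4 with a bond order of 0.18 at the transition state and C7-C3 with a bond order of 0.21. Two bonds of the starting structures stand beside them, C4-C3 with a bond order of 2.51 and C7-N1 with a bond order of 1.45.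

How far have the new bonds come by this point? C7-C3 and C8-C4 are about equally far along at the transition state, with a synchronicity of 0.91 at the transition state. Bond by bond, C8-C4 stands at 17% of its change in bond order at the transition state, and C7-C3 stands at 20% of its change in bond order. On average the two forming bonds stand at 18% of their change in bond order. The blind forecast that the transition state would be early holds: the saddle point is early.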